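Look at the reaction as drawn, `COC(OC)/[C:9](=[CH:3]/[O:6][C:7](C)=O)[C:4](C)=[O:1]>>COC(OC)/[C:9]([CH:3]=[O:6])=[C:4](\C)[O:1][C:7](C)=O`, and you find three groups on C9: a dimethoxymethyl group, the ketone carbon C4 and the alkene carbon C3. As drawn, from left to right, this step is a 1,5-shift of an acyl group between the two oxygens of an enol ester of a 1,3-dicarbonyl compound. What does C3 carry in the reactant? It has one hydrogen and O6, and O6 is bonded in turn to C7, an acetyl carbon that bears a methyl group and its own carbonyl oxygen. C4 bears a methyl group and O1, which is drawn as a ketone oxygen. The C9-C3 double bond is drawn with O6 and C4 on the same side. The reactant is therefore an enol acetate and a methyl ketone in one molecule, and a chain of three carbons, C3, C9 and C4, links its two reacting oxygens.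

What must change? O1-C7 forms and O6-C7 breaks, so the acetyl group passes from O6 to O1. The four bonds of the chain between these oxygens change as well: C3-O6 rises to a double bond, C9-C3 drops to a single bond, C4-C9 rises to a double bond, and O1-C4 drops to a single bond. No bond of the dimethoxymethyl group changes, and the methyl groups on C4 and C7 keep their bonds. Both sides are neutral and hold the same atoms, so the step is an isomerisation.

What is new in the product? C3 is now an aldehyde carbon with O6 as its carbonyl oxygen, and C4 is an enol carbon whose O1 bears the acetyl group.

The geometries come from B3LYP-D3(BJ)/def2-SVP; the barriers, electronic energies in the gas phase, count from the reactant at its lowest located minimum. At B3LYP/def2-SVP this step's barrier is 15.1 kcal/mol, at B3LYP-D3(BJ)/def2-SVP 13.2 kcal/mol: a move by -1.9 kcal/mol. That move has a median of -0.1 kcal/mol in its class (160 steps computed alike) and runs from -1.7 kcal/mol to +0.3 kcal/mol in eight of ten: this step lies under the lower end of that span. The class's median move, -0.1 kcal/mol, is small: what counts on a next step of this class computed alike is the allowance: the barrier at B3LYP/def2-SVP with the median added came within 1.6 kcal/mol of the barrier at B3LYP-D3(BJ)/def2-SVP in eight of ten or more of these steps. Held against this step: the sum, 15.0 kcal/mol, lies 1.8 kcal/mol from the barrier at B3LYP-D3(BJ)/def2-SVP, 13.2 kcal/mol: outside the allowance.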